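Student: how far does the barrier of this fragmentation depend on the level at which it is evaluated?

Tutor: Begin with the bonds. In `C=[C:5](/[CH:6]=[CH:9]\C)[CH2:4][NH2:3]` the N3-H3 bond breaks, the C4-C5 bond breaks, and the C9-H3 bond forms. Around them the drawn bonds shift: C4-N3 rises to a double bond, C5-C6 rises to a double bond, and C6-C9 drops to a single bond. Follow the labels round: H3 leaves N3 and lands on C9, C9 is joined to C6, C6 to C5, C5 to C4, and C4 to N3. At the saddle point the reacting atoms form a ring of six atoms. What comes out is two molecules: the imine `[CH2:4]=[NH:3]`, which carries N3 and C4, and the allene `C=[C:5]=[CH:6][CH2:9]C`, in which C5 holds two double bonds and C9 carries the former H3.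

Now to your question. The saddle point and the minima on both sides of it were optimised at B3LYP-D3(BJ)/def2-SVP; the other levels are single points on those same structures. Before any energy you need the convention: what follows is electronic energy at B3LYP-D3(BJ)/def2-SVP in the gas phase wherever nothing else is named, with each barrier counted from the minimum at the reactant end of the path.

What is open, then? Which way does the barrier shift when the energies are taken at each of the other levels, and by how much? And where does the barrier itself stand at each of them?

Take the shifts ahead of the barriers, one level at a time. For one of the single-point levels, going from B3LYP-D3(BJ)/def2-SVP to M06-2X/def2-TZVP//B3LYP-D3(BJ)/def2-SVP, in electronic energy in the gas phase, raises the barrier, counted from the minimum at the reactant end of the path, by 5.2 kcal/mol. For the other, going from B3LYP-D3(BJ)/def2-SVP to ωB97M-V/def2-TZVP//B3LYP-D3(BJ)/def2-SVP, in electronic energy in the gas phase, raises the barrier, counted from the minimum at the reactant end of the path, by 6.5 kcal/mol.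

Only now the barriers themselves. Written out level by level, the barrier in electronic energy above the minimum at the reactant end of the path in the gas phase, always with the saddle point and the minima on both sides as optimised at B3LYP-D3(BJ)/def2-SVP, comes to 58.1 kcal/mol at B3LYP-D3(BJ)/def2-SVP, 59.1 kcal/mol at B3LYP/def2-SVP, 63.3 kcal/mol at M06-2X/def2-TZVP and 64.7 kcal/mol at ωB97M-V/def2-TZVP.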